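What can be read off the drawings before any number is asked for? The first partner, `C[C:7]1(O)N[C:4]1=O`, is a ring of three atoms. C7 carries a methyl group and a hydroxyl group and is bonded to the ring nitrogen. C4 is a carbonyl carbon bonded to that same nitrogen and to C7. The second partner, `O=[C:5]=[NH:8]`, is a chain in which C5 sits between an oxygen and N8, and N8 bears a hydrogen. The product, `C[C:7]1(O)N[C:4](=O)[NH:8][C:5]1=O`, is a ring of five atoms. To get there, C7-C5 forms, N8-C4 forms and C7-C4 breaks. The whole change is `C[C:7]1(O)N[C:4]1=O.O=[C:5]=[NH:8]>>C[C:7]1(O)N[C:4](=O)[NH:8][C:5]1=O`.

What would one expect from these drawings alone? The forecaster reasoned that N8 is the nucleophilic end of its molecule and C5 the electrophilic end. It reasoned that C4 is an unusually electrophilic carbonyl carbon, so that attack of N8 on C4 should open the sequence. The forecaster pictured the electrons of the ring bond swinging toward C7 and then being carried onto C5. It expected the carbon-carbon bond formation to come behind the barrier as a second stage of the path. The forecaster thought that opening the small ring would pay back part of the cost, and it thought that the gas phase would keep the barrier from being small. The transition state should, in the forecaster's view, be central.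

A sceptic needs definitions before numbers. For the bonds, by bond order is meant the Wiberg bond order in the IAO basis. For the energies, what follows is electronic energy at B3LYP-D3(BJ)/def2-SVP in the gas phase wherever nothing else is named, with each barrier counted from the complex of the two partners.

Where do the four reacting atoms stand close to the top of the climb? In the calculation, 25% into the stretch of the path in which the bonds change, the electronic energy at B3LYP-D3(BJ)/def2-SVP in the gas phase stands at 54.0 kcal/mol above the complex of the two partners; C7-C5 is 2.57 Å long (bond order 0.07), N8-C4 is 1.67 Å long (0.55), C7-C4 is 1.61 Å long (0.70).

How high is the top itself? The path passes over a 54.3 kcal/mol barrier in electronic energy above the complex of the two partners at B3LYP-D3(BJ)/def2-SVP in the gas phase. Does a second level tell another story? Single points on the same geometries give a 53.5 kcal/mol barrier in electronic energy above the complex of the two partners at ωB97M-V/def2-TZVP//B3LYP-D3(BJ)/def2-SVP in the gas phase. On the height, the blind forecast of 28.0 kcal/mol for the barrier in electronic energy above the complex of the two partners at B3LYP-D3(BJ)/def2-SVP in the gas phase came out 26.3 kcal/mol too low.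

Where along the bond changes does that top lie? The blind forecast that the transition state would be central does not hold: judged by how far the bond changes have come, the transition state is early.

What remains to be looked at beyond the top is the ring bond and the new carbon-carbon contact. Further toward the product, 51% into the stretch of the path in which the bonds change, the electronic energy at B3LYP-D3(BJ)/def2-SVP in the gas phase stands at 36.9 kcal/mol above the complex of the two partners; C7-C5 is 2.30 Å long (bond order 0.39), N8-C4 is 1.50 Å long (0.85), C7-C4 is 1.91 Å long (0.21).

Which of the two new bonds moves before the other? Turning to the sequence: the blind forecast that N8-C4 would change before C7-C5 along the path holds: along the path N8-C4 changes before C7-C5.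

Is there any break in the path between these events? As to its shape, the forecast that the path would run in two stages does not hold: the path has a single stage.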